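`O=[C:1]=[CH:7]Br.O=[N+]([O-])c1cccc([CH:9]=[O:2])c1>>O=[N+]([O-])c1cccc([C@@H:9]2[C@H:7](Br)[C:1](=O)[O:2]2)c1`

`C[CH:7]=[C:1]=O.O=[N+]([O-])c1cccc([CH:9]=[O:2])c1>>C[C@H:7]1[C:1](=O)[O:2][C@H:9]1c1cccc([N+](=O)[O-])c1`

Read from left to right, both reactions drawn here are of one class: each is a [2+2] cycloaddition of a ketene with a carbonyl compound to a beta-lactone.

One change separates the two drawings: the group on C7 is a bromine atom in the bromo member and a methyl group in the methyl member. Everything else is shared. On the ketene side, C7 carries one hydrogen plus that group and is double-bonded to C1, and C1 has the ketene oxygen on it. That makes the partner bromoketene in the bromo member and methylketene in the methyl member. The other partner is the same molecule in both: meta-nitrobenzaldehyde, a benzene ring bearing the aldehyde carbon C9, double-bonded to O2, with the nitro group meta to it. Two bonds form in each reaction. C7-C9 joins the substituted ketene carbon to the aldehyde carbon, and C1-O2 joins the carbonyl carbon of the ketene to the aldehyde oxygen. Neither drawing has a bond that breaks outright. C7-C1 drops to a single bond, and C9-O2 drops to a single bond. Note for later: the varied group sits directly on C7, an atom that gains a bond, and it is one bond away from C1. The products are beta-lactones, and the ring in each has four members. Going round it: C1, O2, C9, C7. C1 keeps the ketene oxygen as its carbonyl oxygen, C7 keeps the bromine atom or the methyl group, and C9 keeps the nitro-substituted benzene ring.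

Electronic energy and the gas phase apply to every barrier here; both members' barriers are counted from the separated molecules; one set of geometries, from B3LYP-D3(BJ)/def2-SVP, serves both levels; which barrier is the lower is said only for gaps over 1.0 kcal/mol.

The bromo member's barrier stands at 14.5 kcal/mol and the methyl member's at 18.3 kcal/mol at B3LYP-D3(BJ)/def2-SVP; the gap is 3.8 kcal/mol, and the lower barrier is the bromo member's.

At B3LYP-D3(BJ)/def2-TZVP one finds a barrier of 17.1 kcal/mol for the bromo member and of 21.2 kcal/mol for the methyl member; between the two lies a gap of 4.1 kcal/mol, the bromo member being the lower.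

Going from B3LYP-D3(BJ)/def2-SVP to B3LYP-D3(BJ)/def2-TZVP, the barrier of the bromo member moves by +2.6 kcal/mol, that of the methyl member by +2.9 kcal/mol: the gap (the methyl member's barrier less the bromo member's) goes from +3.8 kcal/mol to +4.1 kcal/mol and so moves by 0.3 kcal/mol.

For the 461 pairs counted in this class, which 357 reactions make up, the sizes of the moves have these medians: 2.8 kcal/mol for a barrier, 0.4 kcal/mol for a gap; for eight of ten gaps the move is 0.8 kcal/mol or less; among the 338 pairs with a called gap at B3LYP-D3(BJ)/def2-SVP the order is the same at B3LYP-D3(BJ)/def2-TZVP for 323, the other way round for none and too close to call for 15; this pair is among those counted.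

If a further pair of this class is in question, take the gap at B3LYP-D3(BJ)/def2-SVP as the estimate of the gap at B3LYP-D3(BJ)/def2-TZVP, usually to within 0.8 kcal/mol; a single barrier is another matter: its median move, 2.8 kcal/mol, is at least twice the gap's, 0.4 kcal/mol; the 0.8 kcal/mol comes from the spread of the gaps' moves and says nothing of the error of either level.

This pair's gap moves by 0.3 kcal/mol, within the allowance of 0.8 kcal/mol; the bromo member has the lower barrier at B3LYP-D3(BJ)/def2-SVP and at B3LYP-D3(BJ)/def2-TZVP alike: the order holds.

How often such an estimate holds was counted on some computed cases of the class; for further cases it may hold less often.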